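Given `C=CC[N:7]=[N+:6]=[N-:9].C[C:3](C)=[CH:5][N+](=O)[O-]>>C=CC[N:7]1[N:6]=[N:9][C:3](C)(C)[C@@H:5]1[N+](=O)[O-]`, how high is the barrier, and what does the transition state look like?

The forecaster reasoned straight away that the nitro group should draw electrons out of the alkene. Let us set that thought beside the drawing and go slowly, one atom at a time.

The step drawn here, read from left to right, is a 1,3-dipolar cycloaddition of an azide to an alkene. Partner A is `C=CC[N:7]=[N+:6]=[N-:9]`, which bears N6, N7 and N9, and partner B is `C[C:3](C)=[CH:5][N+](=O)[O-]`, which bears C3 and C5. Read the labels with care. N7 carries the chain with the terminal double bond, N9 is the open end of the azide, and N6 stands between them. In partner B, C5 holds the nitro group and one hydrogen, while C3 holds two methyl groups. The drawn product shows two new bonds, N7-C5 and N9-C3. These close a five-membered ring built from N7, N6, N9, C3 and C5. C5-C3 drops to a single bond in the same step, and N7-N6 drops to a single bond too. The chain on N7 keeps its double bond from start to finish, so that end of partner A stays outside the drawn change.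

With that map in hand, return to the forecaster. The forecaster reasoned that electrons should flow mainly from the filled orbital of the azide into the empty orbital of the alkene. It reasoned that this empty orbital should have its largest coefficient on C3, and it mistook N9 for the nucleophilic end, which in an azide is the substituted nitrogen, here N7. The forecaster expected N9-C3 to be the shorter forming bond at the transition state and expected N7-C5 to stay longer. The forecaster thought that the nitro group should lower the barrier, but that the two methyl groups on C3 should raise it again. The forecaster argued that the forming bonds should still be long beside their final lengths, and that the alkene should be stretched only moderately. It concluded that the transition state would be central.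

Now we can open the calculation and take your questions in turn. One convention comes before any energy: unless the sentence names something else, read every energy as electronic energy at ωB97M-V/def2-TZVP on geometries from B3LYP-D3(BJ)/def2-SVP in the gas phase and every barrier as measured from the separated molecules. The saddle point has a single imaginary frequency of 396i cm-1, and the path runs in one stage.

With that settled, take the height of the climb. The calculation arrives at a barrier of 21.6 kcal/mol at ωB97M-V/def2-TZVP//B3LYP-D3(BJ)/def2-SVP in the gas phase, in electronic energy, above the separated molecules. The blind forecast of 18.0 kcal/mol for the barrier in electronic energy above the separated molecules at ωB97M-V/def2-TZVP//B3LYP-D3(BJ)/def2-SVP in the gas phase lies 3.6 kcal/mol under the calculated value. For the step as a whole, the computed figure is a reaction energy of -34.9 kcal/mol at ωB97M-V/def2-TZVP//B3LYP-D3(BJ)/def2-SVP in the gas phase, in electronic energy, between the separate, relaxed molecules of the two sides.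

Turn now to the geometry, one new bond at a time. The optimised structure has an N7-C5 distance of 2.10 Å at the transition state. The forecast of 2.40 Å for N7-C5 is 0.30 Å longer than the calculated value. The other new bond comes in with an N9-C3 distance of 2.05 Å. The forecast of 2.10 Å for N9-C3 is 0.05 Å longer than the calculated value and counts as a hit. Side by side, N9-C3 at the transition state, 2.05 Å, is shorter than N7-C5, 2.10 Å. The motion across the saddle point divides between these two distances: N7-C5 makes up 43% of the stretching of the two forming bonds in the imaginary mode, and N9-C3 makes up 57% of the stretching of the two forming bonds in the imaginary mode. Then come an N7-C5 distance of 1.42 Å at the product end of the path and an N9-C3 distance of 1.49 Å.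

Lengths are one measure and the electrons give another, so a convention comes next. The bond orders are of Wiberg's kind, in the IAO basis and the charges are IAO charges, at B3LYP-D3(BJ)/def2-SVP. The two new bonds stand at a bond order of 0.34 for N7-C5 at the transition state and a bond order of 0.41 for N9-C3. Inside the partners, the old bonds show a bond order of 1.45 for N7-N6, a bond order of 1.39 for C5-C3 and a bond order of 2.03 for N6-N9. N7-C5 has made 33% of its change in bond order, and N9-C3 has made 42% of its change in bond order. The two forming bonds have made 38% of their change in bond order on average. That brings us to the look of the transition state that you asked about: the blind forecast that the transition state would be central does not hold: this is an early transition state.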